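The forecaster judged at a glance that this pair would react readily, with nothing on the double bond to deactivate it.

What stands on the page? As drawn, from left to right, this step is a 1,3-dipolar cycloaddition of a nitrile imine to an alkene. Partner A is `[CH:7]#[N+:3][NH-:4]`, which bears N3, N4 and C7, and partner B is `C=CC[CH:6]=[CH2:1]`, which bears C1 and C6. C7 is the carbon end of the three-atom chain of partner A, N3 is its middle, and N4 is its nitrogen end, which carries a hydrogen. C6 is the inner carbon of the reacting double bond of partner B and carries a three-carbon chain with a second double bond, while C1 is the methylene end. The bonds C7-C6 and N4-C1 form. The product holds a five-membered ring of C6, C7, N3, N4 and C1, and the second double bond of partner B stays outside that ring.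

What barrier should this pair face? The forecaster reasoned that the cost of bringing two molecules together would dominate it. It thought that a free-energy count at standard concentration would inflate the electronic climb through the lost freedom of translation and rotation.

What should the two contacts look like at the transition state? The forecaster reasoned that partner A would be more nucleophilic at its carbon end. It reasoned that partner B would be more electrophilic at its unsubstituted end, which is probably mistaken, since that end of an alkyl-substituted alkene is usually the nucleophilic one. It expected C7-C6 to be the tighter contact, and it expected N4-C1 to stay noticeably longer.

Where on the path should the saddle point lie? The forecaster expected a strongly exergonic step. It reasoned that such a step on unactivated partners would lie well toward the reactants. It concluded that the transition state would be early.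

Now the height of the climb. Energies are given in free energy (harmonic, 1 M) at M06-2X/def2-TZVP//B3LYP-D3(BJ)/def2-SVP in the gas phase, unless something else is named, and a barrier is counted from the separated molecules. For this step the calculation gives a barrier in free energy (harmonic, 1 M) above the separated molecules at M06-2X/def2-TZVP//B3LYP-D3(BJ)/def2-SVP in the gas phase that comes to 20.5 kcal/mol. The blind forecast of 23.0 kcal/mol for the barrier in free energy (harmonic, 1 M) above the separated molecules at M06-2X/def2-TZVP//B3LYP-D3(BJ)/def2-SVP in the gas phase was 2.5 kcal/mol too high.

What lies along the way and at the end? The path runs in one stage. The step closes with a reaction energy of -48.4 kcal/mol in free energy (harmonic, 1 M) between the separate, relaxed molecules of the two sides at M06-2X/def2-TZVP//B3LYP-D3(BJ)/def2-SVP in the gas phase.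

How long are the two contacts in the optimised structure? Two lengths frame the carbon-carbon bond: C7-C6 measuring 1.52 Å at the product end of the path and C7-C6 measuring 2.30 Å at the transition state. The forecast of 2.22 Å for C7-C6 was 0.08 Å too short, which counts as a hit.

Next comes the carbon-nitrogen bond, with N4-C1 measuring 1.47 Å at the product end of the path and N4-C1 measuring 2.40 Å at the transition state. The forecast of 2.50 Å for N4-C1 was 0.10 Å too long, which counts as a hit.

Where does the charge sit? The bond orders are of Wiberg's kind, in the IAO basis and the charges are IAO charges, at B3LYP-D3(BJ)/def2-SVP. The two partners carry a net charge of 0.02 e on partner A at the transition state and a net charge of -0.02 e on partner B at the transition state. C7 starts with -0.24 e on C7 at the reactant end of the path and stands at -0.15 e on C7 at the transition state. For N4 the pair is -0.39 e on N4 at the reactant end of the path and -0.35 e on N4 at the transition state. On partner B, C6 has -0.11 e on C6 at the reactant end of the path and -0.14 e on C6 at the transition state. Its neighbour C1 has -0.30 e on C1 at the reactant end of the path and -0.29 e on C1 at the transition state.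

How far have the bonds come? The two new bonds show a C7-C6 bond order of 0.27 and an N4-C1 bond order of 0.24. Among the old bonds the calculation has a C7-N3 bond order of 2.12, a C6-C1 bond order of 1.67 and an N3-N4 bond order of 1.48. C7-C6 stands at 27% of its change in bond order, and N4-C1 stands at 24% of its change in bond order. C7-C6 and N4-C1 are about equally far along at the transition state, and the step has a synchronicity of 0.93 at the transition state. On average the two forming bonds stand at 25% of their change in bond order at the transition state. The blind forecast that the transition state would be early holds: the saddle point is early.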